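`[H]/N=[C:4](N)/[N+:5](=[CH:9]/C)[CH-:7]C`

C7-C4 forms and C4-N5 breaks in the reaction as drawn: `[H]/N=[C:4](N)/[N+:5](=[CH:9]/C)[CH-:7]C>>[H]/N=[C:4](\N)[CH:7](C)/[N:5]=[CH:9]\C`. In this step a carbon-carbon bond forms and a carbon-nitrogen bond breaks; the steps of its class, steps that start from one molecule, taken from a public data set and computed anew, all share this pattern of bonds between the same elements. The class takes in which changing bonds share an atom and leaves out all else in a structure; in size the members go up to 10 non-hydrogen atoms.

Both sides hold the same atoms, so this is an isomerisation of one open-chain molecule: nothing enters and nothing leaves. The reactant carries separated formal charges, plus on N5 and minus on C7. N5 has three neighbours: C4 by a single bond, C7 by a single bond and C9 by a double bond. C9 bears one hydrogen and a methyl group. C7, the carbon with the formal minus, also bears one hydrogen and a methyl group. C4 is the amidine carbon: besides N5, it holds an amino group and a double bond to an imine nitrogen that carries one hydrogen. Both changing bonds meet at C4, and in the reactant C4 and C7 are linked through N5 alone.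

The new bond in the product is C7-C4, and the formal charges are gone. C4 now bears C7 in place of N5. C7 is a neutral carbon with four neighbours: C4, N5, its methyl group and its hydrogen. N5 is a neutral imine nitrogen with two neighbours, C7 and C9.

One level throughout, B3LYP-D3(BJ)/def2-SVP, geometries and harmonic frequencies included; 298.15 K, an ideal gas at 1 atm; in this class one molecule passes through the saddle point; each barrier is taken from the minimum at the reactant end of the path. A free energy of activation holds more than the electronic barrier: the changes in zero-point energy and thermal enthalpy, and the entropy change times minus the temperature. This step has an electronic barrier of 32.1 kcal/mol; in free energy it stands at 31.5 kcal/mol: a correction of -0.6 kcal/mol. In the 135 steps counted for this class the median correction is -1.6 kcal/mol, four in five from -3.1 kcal/mol to -0.2 kcal/mol; this step's correction lies inside that range. An estimate for a further step of the class: its electronic barrier with 1.6 kcal/mol taken off, give or take 1.5 kcal/mol; at least four counted steps in five bear that out. For this step the median correction gives 30.5 kcal/mol, the computed barrier 31.5 kcal/mol: a gap of 1.0 kcal/mol, inside the margin.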